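Bonds to make and break in `C[C:5](=[O:2])/[CH:3]=[C:4](/c1ccccn1)[CH3:9]>>C/[C:5]([OH:2])=[CH:3]/[C:4](c1ccccn1)=[CH2:9]`: H9-O2 forms and H9-C9 breaks. The step drawn here, read from left to right, is a [1,5] sigmatropic shift of hydrogen from a methyl group, cis to the carbonyl group, to the oxygen of an enone or enal, giving a dienol.

On the left stands the enone `C[C:5](=[O:2])/[CH:3]=[C:4](\[CH3:9])c1ccccn1`, a ketone with C5-O2 as its carbonyl and C4-C3 as its carbon-carbon double bond. C9 is a methyl carbon here, carrying H9 and two further hydrogens, and O2 carries no hydrogen. As drawn, C5 and C9 stand cis across C4-C3. O2 and C9 are the two ends of the chain O2, C5, C3, C4, C9, five atoms long, and H9 is bonded to one end on the right and to the other end on the left.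

On the right stands the dienol `[CH2:9]=[C:4](/[CH:3]=[C:5](/C)[OH:2])c1ccccn1`, an isomer of the enone and neutral like it. O2 is a hydroxyl oxygen bonded to the former H9, and C9 is a methylene end with two hydrogens. C9-C4 rises to a double bond, and C3-C5 rises to a double bond. C4-C3 drops to a single bond, and C5-O2 drops to a single bond. As drawn, O2 and C4 stand cis across C3-C5.

C4 bears a pyridine ring, joined through the ring carbon next to the nitrogen. C5 bears a methyl group of its own, and C3 bears one hydrogen.

Both reaction energies are taken between the reactant and the product, each at its lowest located minimum, the reactant side's energy being taken off the product side's; energies, geometries and harmonic frequencies alike come from B3LYP-D3(BJ)/def2-SVP, gas phase; in this class one molecule becomes another; free energies are for ideal gases at 298.15 K, each species at 1 atm. This step's reaction energy is 5.7 kcal/mol in electronic energy and 7.2 kcal/mol in free energy: a correction of +1.5 kcal/mol. +1.2 kcal/mol is the entropy term by itself: with the count of molecules unchanged, translation carries over and rotation nearly so; the remaining +0.3 kcal/mol of the correction comes from zero-point energy and thermal enthalpy. For the 14,077 computed steps of whatever class in which one molecule becomes another, the largest with 26 non-hydrogen atoms, the corrections have their median at 0.0 kcal/mol; -1.7 kcal/mol to +2.8 kcal/mol holds four in five; so a step of no known class is estimated by its electronic reaction energy unchanged, with 2.8 kcal/mol as the margin. Within the class, over 153 counted steps, the correction has its median at +1.3 kcal/mol; +0.9 kcal/mol to +1.9 kcal/mol holds four of five; the step told here stands inside that range. The reaction energy in free energy of a further step of this class is estimated by its electronic reaction energy plus 1.3 kcal/mol, the margin being 0.6 kcal/mol, that range's farthest reach from its median; neither margin says how accurate a reaction energy is at this level: each measures the spread of the correction. Here the rule by the count of molecules leaves 5.7 kcal/mol as it stands, and the calculation gives 7.2 kcal/mol: a gap of 1.5 kcal/mol, inside that rule's margin of 2.8 kcal/mol. By the class's rule the estimate is 5.7 kcal/mol plus 1.3 kcal/mol, or 7.0 kcal/mol: a gap of 0.2 kcal/mol to the computed 7.2 kcal/mol, inside that rule's margin of 0.6 kcal/mol; on this step the class's rule is the closer of the two.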